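Let us start with what is drawn on the board. The diazo compound `COC(=O)[CH:6]=[N+:4]=[N-:2]` carries a methyl ester group on C6, and C6 is followed by N4 and the terminal N2. The alkene `C[C:5]([N+](=O)[O-])=[CH2:8]` has a methyl group and a nitro group on C5, while C8 is a plain methylene end. In the product `COC(=O)[C@H:6]1[N:4]=[N:2][CH2:8][C@@:5]1(C)[N+](=O)[O-]` a ring of five atoms is drawn. C6-C5 forms and N2-C8 forms, and C5 ends up bonded to four non-hydrogen neighbours.

What would one expect from these structures alone? The forecaster reasoned that two new sigma bonds are paid for with two pi bonds, so that the step should release a good deal of energy. It reasoned that the quaternary centre, the neighbouring nitro and ester groups and the loss of the stabilised diazo unit would temper that release. The forecaster thought the diazo carbon to be the nucleophilic end and mistook the nitro-bearing carbon for the electrophilic one, which in this nitroalkene is the methylene carbon C8; on that premise the barrier was expected to be on the low side for a cycloaddition. The forecaster argued that the ester should dampen the dipole somewhat.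

Now we need a convention: barriers are counted from the separated molecules; unless something else is named they are given in electronic energy, in the gas phase, at ωB97M-V/def2-TZVP//B3LYP-D3(BJ)/def2-SVP. At the saddle point, where the reacting atoms form a ring of five, we get a barrier of 18.0 kcal/mol in electronic energy above the separated molecules at ωB97M-V/def2-TZVP//B3LYP-D3(BJ)/def2-SVP in the gas phase. On the height of that climb, the blind forecast of 11.0 kcal/mol for the barrier in electronic energy above the separated molecules at ωB97M-V/def2-TZVP//B3LYP-D3(BJ)/def2-SVP in the gas phase lies 7.0 kcal/mol under the calculated value. For the far side of the step we write down a reaction energy of -30.2 kcal/mol in electronic energy between the separate, relaxed molecules of the two sides at ωB97M-V/def2-TZVP//B3LYP-D3(BJ)/def2-SVP in the gas phase. The blind forecast of -33.0 kcal/mol for the reaction energy in electronic energy between the separate, relaxed molecules of the two sides at ωB97M-V/def2-TZVP//B3LYP-D3(BJ)/def2-SVP in the gas phase lies 2.8 kcal/mol under the calculated value.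

That is one number for this saddle point, and we can quote others. We walk through the kinds of energy. With vibrations at their zero point, going from electronic energy to electronic energy with zero-point energy at B3LYP-D3(BJ)/def2-SVP in the gas phase raises the barrier, counted from the separated molecules, by 1.4 kcal/mol. One step on, going from electronic energy to enthalpy at B3LYP-D3(BJ)/def2-SVP in the gas phase moves the barrier, counted from the separated molecules, by 0.7 kcal/mol, which counts as about the same. The free energy of activation is the free-energy difference between the saddle point and the chosen starting point, thermal and entropic terms included, at a stated standard state. In its plainest form the same saddle point carries a barrier of 33.1 kcal/mol in free energy (harmonic, 1 atm) above the separated molecules at ωB97M-V/def2-TZVP//B3LYP-D3(BJ)/def2-SVP in the gas phase. With the other treatment of the low modes and the other standard state we write a barrier of 31.7 kcal/mol in free energy (low modes after Grimme, 1 M) above the separated molecules at ωB97M-V/def2-TZVP//B3LYP-D3(BJ)/def2-SVP in the gas phase.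

Then there is the question of where we start counting. The two partners form a complex on the way in, and from there the calculation has a barrier of 23.7 kcal/mol in electronic energy above the complex of the two partners at ωB97M-V/def2-TZVP//B3LYP-D3(BJ)/def2-SVP in the gas phase. At the level of the geometry, counted from the complex of the two partners the barrier in electronic energy at B3LYP-D3(BJ)/def2-SVP in the gas phase is 8.5 kcal/mol higher than counted from the separated molecules. The depth of the complex is no sharp number here: in a double-zeta basis close partners borrow each other's basis functions, and that lowers both the complex and the transition state by a few kcal/mol against the separated molecules.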